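`F[C:3]F.CN(C)C(=O)[C:8](C)=[CH2:5]`

For the step drawn here, what is each molecule, and which bonds between the labelled atoms are new or gone on the product side?

Two fluorine atoms sit on the carbene carbon C3 of `F[C:3]F`, and the alkene `CN(C)C(=O)[C:8](C)=[CH2:5]` has a methyl group and the dimethylamide group on C8, with C5 as its methylene end. The product side is the single molecule `CN(C)C(=O)[C@@:8]1(C)[C:3](F)(F)[CH2:5]1`. As drawn, from left to right, this step is an addition of a singlet carbene to an alkene (cyclopropanation).

The left side holds two neutral molecules, and the right side holds one. C3 starts with two bonds, both to fluorine, and ends with four. The two ends of the alkene differ as drawn: C8 bears no hydrogen, and C5 bears two. The carbonyl carbon of the dimethylamide group stands directly on C8, one bond away from the reacting double bond. C3-C5 forms and C3-C8 forms, two new bonds to the one carbon C3. C5-C8 drops to a single bond, and no bond breaks as drawn. C3, C5 and C8 close a three-membered ring. C8 carries four different groups on the product side, and the drawing gives its configuration as one stereoisomer.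

Each reaction energy is the difference between the separate, relaxed molecules of the two sides: what the product side has, less what the reactant side has; geometries, harmonic frequencies and energies are all computed at B3LYP-D3(BJ)/def2-SVP in the gas phase; throughout this class two molecules become one. In electronic energy the reaction energy is -57.1 kcal/mol, with zero-point energy -53.1 kcal/mol: this step's correction comes to +4.0 kcal/mol. Every vibration keeps some energy even at absolute zero, its zero-point energy; where two molecules join, part of their translation and rotation turns into new vibrations, which add to the product side's zero-point energy. Across all classes, over 22,029 computed steps in which two molecules become one (none larger than 28 non-hydrogen atoms), +4.5 kcal/mol is the median correction, and from +3.4 kcal/mol to +5.6 kcal/mol lie four in five; for a step whose class is not counted, that gives: electronic reaction energy plus 4.5 kcal/mol, margin 1.1 kcal/mol. That margin comes from the classes counted, most of them cycloadditions, and holds less often outside them. Counting this class alone, 134 steps give a median correction of +4.0 kcal/mol, four in five between +3.6 kcal/mol and +4.3 kcal/mol; this step's own correction lies inside that range. The class's rule gives a further step's reaction energy with zero-point energy as its electronic reaction energy plus 4.0 kcal/mol, give or take 0.4 kcal/mol, as far as that range reaches from the median; the margins told here describe the correction's spread, not the reaction energy's accuracy. The coarser rule, worked on this step, gives -52.6 kcal/mol where the calculation has -53.1 kcal/mol: 0.5 kcal/mol apart, inside the coarser rule's margin of 1.1 kcal/mol. The class's rule on this step: -57.1 kcal/mol plus 4.0 kcal/mol gives -53.1 kcal/mol, which is the computed value to the tenth; here the class's rule comes nearer.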